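`[CH3:1][OH:7].C1COC([C:6](C2CC2)=[O:5])O1>>[CH2:1]=[O:7].C1COC([C@H:6](C2CC2)[OH:5])O1`

`[CH3:1][OH:7].Fc1ccc([C:6](C2CC2)=[O:5])cc1>>[CH2:1]=[O:7].Fc1ccc([C@H:6](C2CC2)[OH:5])cc1`

Read from left to right, both reactions drawn here are of one class: each is an uncatalysed transfer of two hydrogens from an alcohol to a carbonyl group.

Both reactions start from the same alcohol, methanol, with H1 on its carbon C1 and H7 on its oxygen O7. Both take the same kind of partner: a ketone with carbonyl carbon C6 and carbonyl oxygen O5, and with a cyclopropyl ring bonded to C6. Two bonds form and two break, the same ones in each reaction. H1-C6 forms and H7-O5 forms; H1-C1 breaks and O7-H7 breaks. C1-O7 rises to a double bond, and C6-O5 drops to a single bond.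

The one group that is changed is the remaining group on C6, so it sits directly on an atom that takes up a new bond. In the 1,3-dioxolan-2-yl member it is a five-membered ring with two oxygens, joined to C6 through the ring carbon between those oxygens. In the 4-fluorophenyl member it is a benzene ring with fluorine on the ring carbon opposite the one joined to C6. Methanol becomes formaldehyde in both. The ketone becomes a secondary alcohol: C6 now carries the former H1, the hydroxyl group O5-H7, the cyclopropyl ring and the changed group.

A barrier means, for both members, the height above the separated molecules; all barriers here are electronic energies from one level, B3LYP-D3(BJ)/def2-SVP; no structure is optimised anew in the solvent model: the geometries are the gas-phase ones; gaps of 1.0 kcal/mol or less are left uncalled.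

In the gas phase, the 1,3-dioxolan-2-yl member has a barrier of 19.5 kcal/mol and the 4-fluorophenyl member one of 25.7 kcal/mol, a gap of 6.2 kcal/mol with the 1,3-dioxolan-2-yl member as the lower.

The 1,3-dioxolan-2-yl member's barrier stands at 21.4 kcal/mol and the 4-fluorophenyl member's at 27.2 kcal/mol in a conductor-like polarizable continuum model of toluene: the two lie 5.8 kcal/mol apart, and the 1,3-dioxolan-2-yl member has the lower barrier.

Set against the gas phase, the conductor-like model of toluene moves the 1,3-dioxolan-2-yl member's barrier by +1.9 kcal/mol and the 4-fluorophenyl member's by +1.5 kcal/mol; with its sign, as the 4-fluorophenyl member's barrier less the 1,3-dioxolan-2-yl member's, the gap reads +6.2 kcal/mol and then +5.8 kcal/mol: a move of 0.4 kcal/mol.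

Taking the counted pairs of the class together, 257 pairs of 234 reactions, the median size of a barrier's move is 1.4 kcal/mol, that of a gap's move 0.2 kcal/mol; 0.5 kcal/mol or less is the move of eight gaps in ten; taken over the 139 pairs whose gap is called in the gas phase: the same order in the conductor-like model of toluene in 124, the other order in none, too close to call in 15; this pair is one of those counted.

Where a further pair of the class comes in, the gap in the gas phase stands for the gap in the conductor-like model of toluene, give or take 0.5 kcal/mol in eight cases of ten; the barriers themselves move at least twice as far: 1.4 kcal/mol in the median against 0.2 kcal/mol; these numbers are on the change of medium alone, not on how true the continuum model is.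

Here the gap moves by 0.4 kcal/mol, which is within the allowance of 0.5 kcal/mol; the pair's order holds: the 1,3-dioxolan-2-yl member has the lower barrier in the gas phase and in the conductor-like model of toluene.

How often such an estimate holds was counted on some computed cases of the class; for further cases it may hold less often.

With the geometries unchanged, a better level, ωB97M-V/def2-TZVP, gives gas-phase barriers of 29.1 kcal/mol for the 1,3-dioxolan-2-yl member and 34.5 kcal/mol for the 4-fluorophenyl member.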